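In the nitrile imine `Cl[C:7]#[N+:3][N-:9]c1ccccc1`, a chlorine atom sits on C7 and a phenyl group on N9, with N3 between them. In `CN(C)C(=O)[C:6]#[N:1]`, a dimethylamide group sits on C6 through its carbonyl carbon, and N1 is the terminal atom of the cyano group. The product side is `CN(C)C(=O)[c:6]1[n:9](-c2ccccc2)[n:3][c:7](Cl)[n:1]1`. The step drawn here, read from left to right, is a 1,3-dipolar cycloaddition of a nitrile imine to a cyano group. On the left, N3 is drawn with a positive formal charge and N9 with a negative one, and C7-N3 is drawn as a triple bond. The cyano compound is neutral, with N1-C6 as its triple bond. Two bonds are new on the product side: C7-N1 and N9-C6. The first of these joins the chlorine-bearing carbon to the nitrogen of the cyano group. The second joins the phenyl-bearing nitrogen to the carbon that carries the dimethylamide group. No bond between the labelled atoms is gone, and no atom leaves either molecule. The product is a neutral five-membered ring of three nitrogen atoms and two carbon atoms, and no atom in it carries a formal charge. C7-N3 and N1-C6 are both drawn in it as ring bonds. N9 has three neighbours in the product: the phenyl group, N3 and C6. The dimethylamide group and the phenyl group sit on adjacent ring atoms, C6 and N9. The chlorine-bearing C7 stands between N1 and N3. A reaction energy is the difference between the separate, relaxed molecules of the two sides; the energies are electronic, in the gas phase; the geometries come from B3LYP-D3(BJ)/def2-SVP and stay the same at both levels. At B3LYP/def2-SVP this step's reaction energy is -77.9 kcal/mol; at B3LYP-D3(BJ)/def2-SVP it is -85.4 kcal/mol, a shift of -7.5 kcal/mol. Among the 76 steps counted for this class, the shift has its median at -6.4 kcal/mol; -7.6 kcal/mol to -4.6 kcal/mol holds eight of ten; this step, one of those counted, lies inside that span. On a further step of the class, its reaction energy at B3LYP/def2-SVP less 6.4 kcal/mol stands for the one at B3LYP-D3(BJ)/def2-SVP, allowing 1.8 kcal/mol, as far as that span reaches from the median; it is the shift's spread that the margin measures: how near either level comes to the true value is another matter. On this step: -77.9 kcal/mol less 6.4 kcal/mol gives -84.3 kcal/mol, against -85.4 kcal/mol at B3LYP-D3(BJ)/def2-SVP; the two values lie 1.1 kcal/mol apart, inside the margin; taken over unchanged, the value at B3LYP/def2-SVP would lie 7.5 kcal/mol from the one at B3LYP-D3(BJ)/def2-SVP.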